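Student: When this carbene meets this ring alkene, what sits on the reacting carbons, and which bonds change?

Tutor: Let us read the groups off the drawing: `F[C:9]F.C1CC[C:6](C2OCCO2)=[CH:7]C1>>F[C:9]1(F)[C@H:7]2CCCC[C@@:6]12C1OCCO1`. C6 bears a dioxolane ring, a five-membered ring of three carbons and two oxygens, attached through the carbon that stands between its two oxygens. Its neighbour C7 bears one hydrogen. The step drawn here, read from left to right, is an addition of a singlet carbene to an alkene (cyclopropanation).

On the left stand two molecules. One is difluorocarbene, whose carbon C9 carries two fluorines and nothing else. The other is a cyclohexene, a six-membered carbon ring with C6 and C7 at the ends of its double bond. On the right stands one molecule, a bicyclic compound. Two bonds form, C9-C7 and C9-C6, and they close a three-membered ring of C6, C7 and C9. C7-C6 drops to a single bond, and no bond breaks. The new ring shares C7-C6 with the six-membered ring. C6 now has four carbon neighbours: C7, C9, a ring methylene and the dioxolane carbon. C7 has C6, C9, a ring methylene and its hydrogen.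

All energies are electronic energies in the gas phase; one set of geometries, optimised at B3LYP-D3(BJ)/def2-SVP, serves both levels; reaction energies are differences between the separate, relaxed molecules of the two sides. The reaction energy of this step is -54.9 kcal/mol at B3LYP-D3(BJ)/def2-SVP, -45.1 kcal/mol at B3LYP-D3(BJ)/def2-TZVP: a shift of +9.8 kcal/mol. Within the class, over 134 counted steps, the shift has a median of +9.4 kcal/mol, eight of ten from +8.7 kcal/mol to +10.1 kcal/mol; this step is among those counted and lies inside that span. Given a further step of the class, the reaction energy at B3LYP-D3(BJ)/def2-TZVP is estimated as the one at B3LYP-D3(BJ)/def2-SVP plus 9.4 kcal/mol, with a margin of 0.7 kcal/mol (how far the span above reaches from its median); it is the shift's spread that the margin measures: how near either level comes to the true value is another matter. On this step: -54.9 kcal/mol plus 9.4 kcal/mol gives -45.5 kcal/mol, against -45.1 kcal/mol at B3LYP-D3(BJ)/def2-TZVP, a gap of 0.4 kcal/mol, inside the margin.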